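`CO[C:5](C)=[C:4]=O.COC(OC)[CH:8]=[O:2]>>COC(OC)[C@@H:8]1[C@@:5](C)(OC)[C:4](=O)[O:2]1`

`CO[C:5](C)=[C:4]=O.FC(F)[CH:8]=[O:2]>>CO[C@@:5]1(C)[C:4](=O)[O:2][C@@H:8]1C(F)F`

The pair shown is made of two reactions of a single class: each time, from left to right as drawn, a [2+2] cycloaddition of a ketene with a carbonyl compound to a beta-lactone.

One group separates the two drawings: the aldehyde carbon C8 carries a dimethoxymethyl group in the dimethoxymethyl member and a difluoromethyl group in the difluoromethyl member. The left-hand side of each reaction holds two molecules. One is shared by both members: a ketene whose carbon C5 bears a methoxy group and a methyl group and is double-bonded to the ketene carbon C4. The other is the aldehyde, with C8 double-bonded to O2 and bearing one hydrogen. The right-hand side of each reaction holds one molecule, a beta-lactone with a four-membered ring. That ring runs through C5, C4, O2 and C8. Two new bonds stand on the right-hand side: C5-C8 forms, and C4-O2 forms. No pair of atoms bonded on the left-hand side is parted on the right-hand side, but C5-C4 drops to a single bond and C8-O2 drops to a single bond. The changed group sits on C8 on both sides, directly on an atom whose bonds change: on the carbonyl carbon of the aldehyde, then on the ring carbon joined to C5 and O2.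

Either member's reaction energy is a difference between the separate, relaxed molecules of the two sides: right-hand side less left-hand side; reaction energies are ranked with their signs, the more negative being the lower, and not ranked at 1.0 kcal/mol or less apart; structures are not part of the comparison: reactants and products are those optimised at B3LYP-D3(BJ)/def2-SVP for both levels; the reaction energies compared are electronic ones, for the gas phase.

At B3LYP-D3(BJ)/def2-SVP the dimethoxymethyl member shows a reaction energy of -46.0 kcal/mol, the difluoromethyl member one of -46.7 kcal/mol; neither is named as the lower, since 0.7 kcal/mol is too close to call.

Taken at B3LYP-D3(BJ)/def2-TZVP, the reaction energy is -38.2 kcal/mol in the dimethoxymethyl member's case and -39.5 kcal/mol in the difluoromethyl member's; the two differ by 1.3 kcal/mol, with the difluoromethyl member the lower.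

On paper, the difluoromethyl member's reaction forwards and the dimethoxymethyl member's backwards add up to an exchange, whose energy is the difluoromethyl member's reaction energy less the dimethoxymethyl member's.

Between B3LYP-D3(BJ)/def2-SVP and B3LYP-D3(BJ)/def2-TZVP the shifts in reaction energy are +7.8 kcal/mol for the dimethoxymethyl member, +7.2 kcal/mol for the difluoromethyl member; that takes the difference from -0.7 kcal/mol to -1.3 kcal/mol: a change of 0.6 kcal/mol.

In this class, where 461 pairs of 357 reactions are counted, one reaction energy shifts by 6.2 kcal/mol and a pair's difference by 0.4 kcal/mol (median sizes); in eight pairs out of ten the difference changes by 1.1 kcal/mol at most; a lower member is named at B3LYP-D3(BJ)/def2-SVP in 393 pairs; at B3LYP-D3(BJ)/def2-TZVP that member stays lower in 382, gives way in none, and the call is too close in 11; the pairs counted for the class include this pair.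

If a pair is a new one of this class, the difference at B3LYP-D3(BJ)/def2-SVP is kept as the estimate at B3LYP-D3(BJ)/def2-TZVP, with 1.1 kcal/mol either way covering eight cases out of ten; of the 393 ranked pairs the ranking survives in 382; one reaction energy alone shifts by 6.2 kcal/mol in the median, at least double the 0.4 kcal/mol of a difference; agreement between the two settings is counted; the accuracy of either level is a separate matter.

Held against that rule, this pair's difference changes by 0.6 kcal/mol, within the rule's 1.1 kcal/mol; the call is too close at B3LYP-D3(BJ)/def2-SVP; at B3LYP-D3(BJ)/def2-TZVP the lower reaction energy belongs to the difluoromethyl member.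

How often such an estimate holds was counted on some computed cases of the class; for further cases it may hold less often.

With the geometries unchanged, a better level, ωB97M-V/def2-TZVP, gives reaction energies of -46.5 kcal/mol for the dimethoxymethyl member and -47.6 kcal/mol for the difluoromethyl member.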